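Which bonds have to be made and broken on the way from the left side to the right side of `CO[C:2](=[O:6])[CH-:8][N+:1]#[C:9]c1ccccc1Cl>>CO[c:2]1[o:6][c:9](-c2ccccc2Cl)[n:1][cH:8]1`?

As drawn, from left to right, this step is a ring closure of a C-acyl nitrile ylide to an oxazole.

One bond has to be made, C9-O6, between the nitrile carbon and the carbonyl oxygen of the ester group, and the drawing marks none as broken. The reactant is a methyl ester whose carbonyl carbon C2 is bonded to C8, a carbon with one hydrogen and a formal negative charge. C8 is bonded to N1, which bears a formal positive charge and is triply bonded to C9. C9 carries a phenyl ring with a chlorine atom on the ring carbon next to the point of attachment. The product is an oxazole with no formal charges, a five-membered ring with one oxygen and one nitrogen. Going round it, O6 joins C2, which bears the methoxy group, to C9, which bears the chlorophenyl ring; C9 joins N1, N1 joins C8, and C8, with its hydrogen, joins C2. With the ring drawn in alternating single and double bonds, C2-O6 drops to a single bond, C8-C2 rises to a double bond, and C9-N1, triple on the left, is double.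

A reaction energy is the difference between the reactant and the product, each at its lowest located minimum; the comparison is of electronic energies in the gas phase; both levels are run on one set of geometries, from B3LYP-D3(BJ)/def2-SVP. The reaction energy of this step is -20.4 kcal/mol at B3LYP-D3(BJ)/def2-SVP, -17.3 kcal/mol at B3LYP-D3(BJ)/def2-TZVP; that is a shift of +3.1 kcal/mol. Over 54 counted steps of this class, the shift has a median of +2.3 kcal/mol, eight of ten from +1.6 kcal/mol to +3.0 kcal/mol; this step, one of those counted, lies over that span. On a further step of the class, its reaction energy at B3LYP-D3(BJ)/def2-SVP plus 2.3 kcal/mol stands for the one at B3LYP-D3(BJ)/def2-TZVP, with a margin of 0.7 kcal/mol (how far that span reaches from its median); it is the shift's spread that the margin measures: how near either level comes to the true value is another matter. On this step: -20.4 kcal/mol plus 2.3 kcal/mol gives -18.1 kcal/mol, against -17.3 kcal/mol at B3LYP-D3(BJ)/def2-TZVP, 0.8 kcal/mol away, outside the margin; without the median shift the two values lie 3.1 kcal/mol apart. On the same geometries the more reliable ωB97M-V/def2-TZVP gives this step a reaction energy of -27.0 kcal/mol.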